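Nothing here goes on trust, so begin with what the drawing itself shows. The reaction is `C/[N+:5]([CH2-:1])=[CH:7]/[C:2](C)=O.C=CC[CH:6]=[CH2:9]>>C=CC[C@@H:6]1[C@@H:7]([C:2](C)=O)[N:5](C)[CH2:1][CH2:9]1`. In one reactant N5 bears a positive charge and a methyl group; it is joined to C1, a methylene end with a negative charge, and doubly bonded to C7. C7 carries one hydrogen and an acetyl group, whose carbonyl carbon is C2. The other reactant is a chain of five carbons with a double bond at each end. Only one of those double bonds bears labels: C6 carries the allyl group and C9 is a plain methylene end. The other double bond stands unchanged in the product, inside that allyl group.

The step drawn here, read from left to right, is a 1,3-dipolar cycloaddition of an azomethine ylide to an alkene.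

Two new bonds are drawn: C7-C6 joins the carbon with the acetyl group to the carbon with the allyl group, and C1-C9 joins the two methylene ends. C6-C9 drops to a single bond, and so does N5-C7. The product as drawn has a five-membered ring holding one nitrogen. The methyl group stays on N5, the acetyl group on C7 and the allyl group on C6.

For the numbers that follow, energies are given in electronic energy at B3LYP-D3(BJ)/def2-SVP in the gas phase and a barrier is counted from the complex of the two partners, unless something else is named. Bond orders are Wiberg bond orders in the IAO basis and charges are IAO charges.

How far apart are C7 and C6, and C1 and C9, at the opening of the stretch in which the bonds change? 2% of the way along the stretch of the path in which the bonds change, the electronic energy at B3LYP-D3(BJ)/def2-SVP in the gas phase lies 3.3 kcal/mol above the complex of the two partners; C7-C6 measures 2.86 Å (bond order 0.06), C1-C9 measures 2.69 Å (0.08).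

Now to the saddle point itself, where C7, C6, C1 and C9 are the atoms to watch. Where does the transition state lie? The transition state comes at 35% of the stretch of the path in which the bonds change. Does that count as early or late? Early or late is judged here by the bond orders: on average the two forming bonds have come 30% of their way at the transition state (early under 40%, late over 60%), which makes it early; the place on the way, in per cent of the stretch, is a second measure. How high does it stand? The calculation gives an 8.4 kcal/mol barrier at B3LYP-D3(BJ)/def2-SVP in the gas phase, in electronic energy, above the complex of the two partners. Beside it stands an 11.0 kcal/mol barrier at ωB97M-V/def2-TZVP//B3LYP-D3(BJ)/def2-SVP in the gas phase, in electronic energy, above the complex of the two partners.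

The path has a single stage. What lengths and orders do C7-C6 and C1-C9 show past the saddle point? 96% of the way along the stretch of the path in which the bonds change, the electronic energy at B3LYP-D3(BJ)/def2-SVP in the gas phase lies 31.2 kcal/mol below the complex of the two partners; C7-C6 measures 1.72 Å (bond order 0.87), C1-C9 measures 1.57 Å (0.98). At 96% of that stretch the path is not yet at its end: the energy there lies 11.4 kcal/mol above the minimum at the product end of the path. For the step the calculation finds a reaction energy of -42.6 kcal/mol at B3LYP-D3(BJ)/def2-SVP in the gas phase, in electronic energy, between the minima at the two ends of the path.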